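Question: what barrier, what lengths of the forming bonds and what kind of transition state belong to the ring closure `CS/[CH:9]=[CH:4]/[C:7](C)=[CH2:1].[CH2:5]=[CH2:3]>>CS[C@@H:9]1[CH:4]=[C:7](C)[CH2:1][CH2:5][CH2:3]1`?

On seeing the structures, the forecaster thought of a cycloaddition in which both new bonds would form at once, and it expected no intermediate along the way. The forecaster reasoned that the barrier should depend on how well the frontier orbitals of the two molecules match and on the effort of bringing the four-carbon unit into its reactive shape. The methylthio group and the methyl group were thought to push electron density into that unit, while the two-carbon molecule was thought to be unactivated. The forecaster concluded that the pairing would be weakly polarised, and it expected a barrier close to that of the unsubstituted parent case, lowered somewhat by the two groups. On the two ends, the forecaster argued that the sulfur group should shift the orbital weight to the far terminus. It therefore expected the bond at that far terminus to be the shorter one at the saddle point, and the bond at the sulfur-bearing carbon was expected to stay longer. The difference should remain moderate, the forecaster thought, since the two-carbon molecule would have no polarisation of its own to add. Finally, the forecaster judged that turning two pi bonds into two sigma bonds should release much energy, so that the saddle point would lie on the reactant side.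

Now the answer from the calculation. As for names, partner A is `[CH2:1]=[C:7](C)/[CH:4]=[CH:9]/SC`, which bears C1, C4, C7 and C9, and partner B is `[CH2:5]=[CH2:3]`, which bears C3 and C5. As drawn, C1-C5 and C9-C3 are the new bonds, and they close a six-membered ring in the product `CS[C@@H]1C=C(C)CCC1`. At the saddle point the reacting atoms form a ring of six atoms, and the path runs in one stage. The vibration that carries the system over the top appears as a single imaginary frequency of 523i cm-1.

Geometry comes next. The optimised saddle point has C1-C5 measuring 2.16 Å at the transition state. On this distance, the forecast of 2.18 Å for C1-C5 came out 0.02 Å too long, which counts as a hit. The other new contact is found as C9-C3 measuring 2.33 Å. The forecast of 2.32 Å for C9-C3 came out 0.01 Å too short, which counts as a hit. Both reach their final values in the ring, with C1-C5 measuring 1.53 Å at the product end of the path and C9-C3 measuring 1.53 Å.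

The energies need a convention: unless something else is named, an energy here is an electronic energy at ωB97M-V/def2-TZVP on geometries from B3LYP-D3(BJ)/def2-SVP in the gas phase, and a barrier is counted from the separated molecules. What the two molecules pay and receive on meeting can be taken apart: the 18.8 kcal/mol of electronic energy to distort partner A, the 8.1 kcal/mol of electronic energy to distort partner B and the electronic interaction energy of -10.9 kcal/mol between them add up to the barrier of 16.0 kcal/mol in electronic energy above the separated molecules at B3LYP-D3(BJ)/def2-SVP in the gas phase. The choice of functional matters for the height of the climb: keeping the structures of the saddle point and of the minima on both sides as B3LYP-D3(BJ)/def2-SVP gave them, the barrier in electronic energy above the separated molecules in the gas phase is 16.0 kcal/mol at B3LYP-D3(BJ)/def2-SVP, 24.2 kcal/mol at B3LYP/6-31G(d), 19.7 kcal/mol at M06-2X/6-311+G(d,p), 18.0 kcal/mol at M06-2X/6-31G(d) and 22.5 kcal/mol at ωB97M-V/def2-TZVP. Regarding that final value, the blind forecast of 21.0 kcal/mol for the barrier in electronic energy above the separated molecules at ωB97M-V/def2-TZVP//B3LYP-D3(BJ)/def2-SVP in the gas phase came out 1.5 kcal/mol too low, which counts as a hit. Beyond the saddle point the ring lies at a -47.5 kcal/mol reaction energy in electronic energy between the separate, relaxed molecules of the two sides at ωB97M-V/def2-TZVP//B3LYP-D3(BJ)/def2-SVP in the gas phase.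

How far have the bonds come at the top? A definition is needed here: by bond order is meant the Wiberg bond order in the IAO basis, by charge the IAO charge, at B3LYP-D3(BJ)/def2-SVP. By this count, C1-C5 has covered 40% of the way to its product bond order at the transition state, and C9-C3 has covered 32% of the way to its product bond order. For the pair, the two forming bonds have made 36% of their change in bond order on average. The electron count inside partner B is described by a C5-C3 bond order of 1.55. For the place of the saddle point along the path, the blind forecast that the transition state would be early holds: the saddle point is early.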